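Let us put the starting material on the board, `C=[C:6]([C:7]#N)[CH2:4][CH:5]=O`, and simply read it. C6 is an alkene carbon: it carries a terminal methylene by a double bond, the cyano group through C7, and the methylene C4. C4 in turn holds the aldehyde carbon C5, which has its hydrogen and its oxygen. So the nitrile carbon C7 and the aldehyde carbon C5 are both attached to the same small chain, with C6 and C4 lying between them.

Now the products, `C=[C:6]=[CH2:4]` and `N#[C:7][CH:5]=O`. In the second fragment C7 is joined directly to C5, so the cyano group has changed its partner. Reading across, C5-C7 forms, C4-C5 breaks and C6-C7 breaks. What remains of the chain is three carbons with two cumulated double bonds, and C4-C6 rises to a double bond. The whole event is `C=[C:6]([C:7]#N)[CH2:4][CH:5]=O>>C=[C:6]=[CH2:4].N#[C:7][CH:5]=O`. The reacting atoms C4, C5, C7 and C6 close a ring of four atoms at the transition state.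

That leaves us with questions we cannot settle with a marker. How high is the climb? Where on the path does the transition state lie? And do the three bonds change at once, or does one of them trail the others?

We need two conventions. For the energies: unless something else is named, an energy here is an electronic energy at B3LYP-D3(BJ)/def2-SVP in the gas phase, and a barrier is counted from the minimum at the reactant end of the path. For the bonds: by bond order is meant the Wiberg bond order in the IAO basis.

Let us walk the path from the reactant end. At our first stop we look at the distance between the nitrile carbon and the aldehyde carbon, and at what the two old bonds are doing. 27% into the stretch of the path in which the bonds change, the electronic energy at B3LYP-D3(BJ)/def2-SVP in the gas phase stands at 66.8 kcal/mol above the minimum at the reactant end of the path; C5-C7 is 1.94 Å long (bond order 0.26), C4-C5 is 1.59 Å long (0.90), C6-C7 is 1.83 Å long (0.76).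

The next thing to look for is the top. According to the calculation, the transition state lies at 52% of the stretch of the path in which the bonds change. The ring of four atoms is worth reading there in full, bond by bond. 52% into the stretch of the path in which the bonds change, the electronic energy at B3LYP-D3(BJ)/def2-SVP in the gas phase stands at 93.0 kcal/mol above the minimum at the reactant end of the path; C5-C7 is 1.71 Å long (bond order 0.66), C4-C5 is 1.74 Å long (0.66), C6-C7 is 2.10 Å long (0.27). For the path itself we then have a barrier in electronic energy above the minimum at the reactant end of the path at B3LYP-D3(BJ)/def2-SVP in the gas phase that comes to 93.0 kcal/mol. A single-point energy on the same geometries yields a barrier in electronic energy above the minimum at the reactant end of the path at ωB97M-V/def2-TZVP//B3LYP-D3(BJ)/def2-SVP in the gas phase that comes to 96.2 kcal/mol.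

Now to the question of sequence. We take the bond that holds the aldehyde carbon to the chain and set it against the new bond. The computed path shows that along the path C4-C5 lags behind C5-C7. Then we set it against the bond that holds the cyano group to the chain, and along the path C4-C5 lags behind C6-C7.

Finally we go to the product end of the stretch and ask what is left of the two old bonds, and how the new fragment stands. 99% into the stretch of the path in which the bonds change, the electronic energy at B3LYP-D3(BJ)/def2-SVP in the gas phase stands at 56.0 kcal/mol above the minimum at the reactant end of the path; C5-C7 is 1.48 Å long (bond order 0.98), C4-C5 is 2.27 Å long (0.12), C6-C7 is 2.53 Å long (0.02).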